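`Cn1c[c:3]([NH:4][C:2](=[O:5])[c:6]2c(Cl)ccc[c:1]2Cl)c(C(=O)NC2CCN(C(=O)c3c(Cl)cccc3Cl)CC2)n1`

We begin at the board with what sits on either side of the bond in question: C2 carries O5 and, through C6, a dichlorophenyl ring, while N4 carries H4 and, through C3, a methylpyrazole ring. Further along that pyrazole, a carboxamide leads to a piperidine whose nitrogen holds a second dichlorobenzoyl group. Here is the whole molecule, with start and end drawn alike: `Cn1c[c:3]([NH:4][C:2](=[O:5])[c:6]2c(Cl)ccc[c:1]2Cl)c(C(=O)NC2CCN(C(=O)c3c(Cl)cccc3Cl)CC2)n1` The moving part is C2-N4. What happens here is a turn about the bond from carbon to nitrogen of an N-aryl amide. The side of O5 is held by H4 in the starting form and by C3 in the final form. All our calculated values come from a single origin. Both energies and geometries were computed with OrbMol v2, a neural network potential.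

The forecaster read the starting form as the unusual arrangement of a secondary amide and the final form as the normal one, and expected the motion to run downhill. In the final form the amide could lie nearly flat against the pyrazole, with O5 taking a weak contact from the ring carbon-hydrogen next to C3, whereas the starting form pressed the pyrazole against the twisted dichlorophenyl ring at some cost in planarity and conjugation. The hydrogen bond from H4 to the neighbouring carboxamide oxygen was judged to survive largely in both forms, as it depended mainly on the twist about N4-C3, and stacking attraction in the starting form was thought to offset little. The forecaster traced the barrier to breaking the donation of the nitrogen lone pair into the carbonyl. The dichlorophenyl ring, standing roughly perpendicular to the carbonyl, competed little for that donation, while the electron-accepting pyrazole weakened it somewhat. At the top of the barrier the nitrogen was pictured as pyramidalizing with the resonance lost, which pointed to a clear stretch of C2-N4.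

Now we write the calculated values beside that reasoning. Numbers mean gas-phase electronic energy, measured from the starting form. What does the turn cost? We find a barrier of 20.2 kcal/mol. A single starting conformer lies behind the barrier. The guess for the barrier, 13.0 kcal/mol, ended up 7.2 kcal/mol too low.

Next we place the end of the path on the same energy scale. Counted from the start, the final form is 1.9 kcal/mol lower. The same summit gives a barrier of 22.1 kcal/mol for the way back. The forecast of -6.0 kcal/mol for end minus start came out 4.1 kcal/mol too low. The potential stands in for ωB97M-V with def2-TZVPD.

Now we sketch the geometry, atom by atom. At the top of the barrier C2-N4 reads 1.43 Å; it is 1.36 Å in the starting form and 1.35 Å in the final form. The guess for the axis at the saddle point, 1.44 Å, was 0.01 Å too long. We then check the other bonds at C2. C2-O5 is 1.20 Å at the top of the barrier, against 1.21 Å in the starting form and 1.22 Å in the final form. C2-C6 keeps the value 1.51 Å from start to end. Then we turn to N4. In the starting form the sum of the three bond angles at N4 is 356°, at the top of the barrier about 340°, in the final form 360°. After that we follow the turn itself. At the top of the barrier the dihedral angle O5-C2-N4-H4 comes to 61°; it is about 15° in the starting form and about 180° in the final form. The dihedral angle O5-C2-N4-C3 moves from about 175° through -66° at the top of the barrier to about 5°. At the top of the barrier both groups on N4 lean toward O5, one on each face of the carbonyl plane. The pyrazole joins in as well. A turn about C3-N4 comes with the motion. How does the dichlorophenyl ring on C2 respond? In the starting form the tilt about C2-C6, counted from flat, is about 80°, at the top of the barrier about 60°, in the final form about 85°. We finish by marking the path on the board. Only one of the two ways over the top was calculated.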